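How high is the barrier of the step `C[CH2:9][OH:1].CC(C)(CC#N)[CH:7]=[O:3]>>C[CH:9]=[O:1].CC(C)(CC#N)[CH2:7][OH:3]` at each level of theory applied to one set of optimised structures, and what reaction energy belongs to each level?

The bonds H9-C7 and H1-O3 have to form, and H9-C9 and O1-H1 have to break. In the drawn product, C9-O1 rises to a double bond, and C7-O3 drops to a single bond. The step drawn here, read from left to right, is an uncatalysed transfer of two hydrogens from an alcohol to a carbonyl group. H9 starts on C9 of the alcohol and ends on C7; H1 starts on O1 and ends on O3. The carbonyl carbon C7 is attached to a quaternary carbon that bears two methyl groups and a methylene group carrying the cyano group. C9 becomes a carbonyl carbon, and C7 becomes a carbon bearing a hydroxyl group made of O3 and the former H1.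

The saddle point of this exchange and the minima on both sides were optimised at B3LYP-D3(BJ)/def2-SVP, and each further level is a single point on those geometries. How high is the barrier there, and what is the energy of the step between the separate molecules? What does each further level give on the same structures, and by how much does its barrier differ from that of the optimisation level?

What follows is electronic energy at B3LYP-D3(BJ)/def2-SVP in the gas phase, with each barrier counted from the separated molecules, wherever nothing else is named. For the saddle point the calculation finds a 17.3 kcal/mol barrier above the separated molecules, in electronic energy at B3LYP-D3(BJ)/def2-SVP in the gas phase. Between the two sides it arrives at a reaction energy that comes to -1.5 kcal/mol between the separate, relaxed molecules of the two sides, in electronic energy at B3LYP-D3(BJ)/def2-SVP in the gas phase.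

The first single point keeps the functional and exchanges the basis set, and there the calculation yields a 20.7 kcal/mol barrier above the separated molecules, in electronic energy at B3LYP-D3(BJ)/6-31G(d)//B3LYP-D3(BJ)/def2-SVP in the gas phase. For the two sides the same single points yield a reaction energy that comes to -1.1 kcal/mol between the separate, relaxed molecules of the two sides, in electronic energy at B3LYP-D3(BJ)/6-31G(d)//B3LYP-D3(BJ)/def2-SVP in the gas phase. Going from B3LYP-D3(BJ)/def2-SVP to B3LYP-D3(BJ)/6-31G(d)//B3LYP-D3(BJ)/def2-SVP, in electronic energy in the gas phase, raises the barrier, counted from the separated molecules, by 3.4 kcal/mol.

A different functional on that basis set is next, and its single point delivers a 23.4 kcal/mol barrier above the separated molecules, in electronic energy at M06-2X/6-31G(d)//B3LYP-D3(BJ)/def2-SVP in the gas phase. Between the two sides stands a reaction energy that comes to -1.3 kcal/mol between the separate, relaxed molecules of the two sides, in electronic energy at M06-2X/6-31G(d)//B3LYP-D3(BJ)/def2-SVP in the gas phase. Going from B3LYP-D3(BJ)/def2-SVP to M06-2X/6-31G(d)//B3LYP-D3(BJ)/def2-SVP, in electronic energy in the gas phase, raises the barrier, counted from the separated molecules, by 6.1 kcal/mol.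

The third functional is paired with the basis set of the optimisation, and its single point delivers a 20.9 kcal/mol barrier above the separated molecules, in electronic energy at ωB97X-D/def2-SVP//B3LYP-D3(BJ)/def2-SVP in the gas phase. For the two sides there is a reaction energy that comes to -1.7 kcal/mol between the separate, relaxed molecules of the two sides, in electronic energy at ωB97X-D/def2-SVP//B3LYP-D3(BJ)/def2-SVP in the gas phase. Going from B3LYP-D3(BJ)/def2-SVP to ωB97X-D/def2-SVP//B3LYP-D3(BJ)/def2-SVP, in electronic energy in the gas phase, raises the barrier, counted from the separated molecules, by 3.6 kcal/mol.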